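The question is what happens, bond by bond, along the path of `[Cl:7][C:5][Cl:9].CN(C)C(=O)[C:1]#[C:8]c1ccccc1>>CN(C)C(=O)[C:1]1=[C:8](c2ccccc2)[C@@:5]1([Cl:7])[Cl:9]`. The answer starts from the drawing. C5 bears the two chlorine atoms Cl7 and Cl9 and no other substituent. C1 bears the dimethylamide group through its carbonyl carbon, and C8 bears the phenyl ring. C1 and C8 are joined by the triple bond. Two new bonds form, C5-C1 and C5-C8, and C1-C8 is drawn double on the right side. The drawn product holds a three-membered ring.

As drawn, from left to right, this step is an addition of a singlet carbene to an alkyne (a cyclopropene forms).

The forecaster assumed that C5 would attack through its empty orbital as an electrophilic carbene. The forecaster reasoned that the two substituents would polarize the alkyne. It mistakenly thought the amide group would make C1 the poorer donor, whereas such a π acceptor makes the far carbon, C8, the electron-poor one. It thought the phenyl ring would stabilize positive character at C8. It inferred that C8 should therefore be the carbon that the empty orbital meets ahead of C1, which runs the usual rule backwards: positive character builds at C8 when an electrophile bonds to C1. The forecaster expected C5-C8 to form ahead of C5-C1. The forecaster argued that a triple bond should be a weaker donor than a double bond. It reasoned that the amide group should raise the barrier further. It judged that the transition state would be early. It concluded that the path would run in one stage because no intermediate would be possible.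

For the numbers below, the level is B3LYP-D3(BJ)/def2-SVP in the gas phase and the energies are given in electronic energy, unless something else is named; a barrier is counted from the complex of the two partners. Bond orders are Wiberg bond orders in the IAO basis and charges are IAO charges.

The atoms to watch are C5, C1 and C8: at 3% of the stretch of the path in which the bonds change the electronic energy at B3LYP-D3(BJ)/def2-SVP in the gas phase is 2.0 kcal/mol above the complex of the two partners, with C5-C1 at 2.81 Å (bond order 0.07), C5-C8 at 2.65 Å (0.07).

Where does the transition state lie? The transition state comes at 27% of the stretch of the path in which the bonds change. The blind forecast that the transition state would be early holds: judged by how far the bond changes have come at the transition state, 19% on average (under 40% early, over 60% late), the transition state is early; the per cent of the stretch says where it lies on the way, which is another measure.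

How high is the barrier? The calculation gives a barrier in electronic energy above the complex of the two partners at ωB97M-V/def2-TZVP//B3LYP-D3(BJ)/def2-SVP in the gas phase that comes to 6.0 kcal/mol. Beside it stands a barrier in electronic energy above the complex of the two partners at B3LYP-D3(BJ)/def2-SVP in the gas phase that comes to 3.4 kcal/mol. The blind forecast of 12.0 kcal/mol for the barrier in electronic energy above the complex of the two partners at B3LYP-D3(BJ)/def2-SVP in the gas phase came out 8.6 kcal/mol too high.

Do the two new bonds change together or one after the other? C5-C8 is half changed at 43% of the stretch of the path in which the bonds change, and C5-C1 is half changed at 57% of that stretch. The blind forecast that C5-C8 would change before C5-C1 along the path has the numbers leaning in its favor: they put C5-C8 ahead, though not by enough on every measure for a firm call.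

As for the shape of the path, the forecast that the path would run in one stage holds: the path runs in one stage.

Now C5-C1 and C5-C8 once more: at 98% of the stretch of the path in which the bonds change the electronic energy at B3LYP-D3(BJ)/def2-SVP in the gas phase is 48.5 kcal/mol below the complex of the two partners, with C5-C1 at 1.57 Å (bond order 0.89), C5-C8 at 1.45 Å (1.02). The point at 98% of that stretch is not the path's end: its energy stands 22.0 kcal/mol above the minimum at the product end of the path. The step has a reaction energy of -70.5 kcal/mol in electronic energy between the minima at the two ends of the path at B3LYP-D3(BJ)/def2-SVP in the gas phase.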